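Which groups sit at the atoms that react? The ring of `O=[S:7]1(=O)[CH2:2][CH:4]=[CH:8][CH:1]=[C:10](Cl)[CH2:3]1` has seven members, and S7 carries two oxo groups. S7 is bonded to two methylene carbons, C2 and C3, each bearing two hydrogens. C2 stands next to C4, one end of the double bond between C4 and C8. C3 stands next to C10, which bears the chlorine and a double bond to C1.

What does the step look like as drawn? It is `O=[S:7]1(=O)[CH2:2][CH:4]=[CH:8][CH:1]=[C:10](Cl)[CH2:3]1>>O=[S:7]=O.Cl[C:10](/[CH:1]=[CH:8]\[CH:4]=[CH2:2])=[CH2:3]`.

The step drawn here, read from left to right, is a cheletropic loss of sulfur dioxide from a 2,7-dihydrothiepine 1,1-dioxide to a hexa-1,3,5-triene whose middle double bond is cis along the chain.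

Which bonds break? C2-S7 and C3-S7 break, and S7 leaves with its two oxygens as `O=S=O`.

What changes among the carbons? C2-C4, C8-C1 and C10-C3 each rise to a double bond. C4-C8 and C1-C10 each drop to a single bond.

What is new in the open chain? In the triene `[CH2:2]=[CH:4]/[CH:8]=[CH:1]\[C:10](=[CH2:3])Cl`, C2 and C3 are methylene ends, and C3 is the end on the chlorine-bearing carbon.

B3LYP-D3(BJ)/def2-SVP, gas phase, for energies, geometries and harmonic frequencies alike; in this class one molecule passes through the saddle point, and both barriers count from the reactant at its lowest located minimum.

No vibration is ever at rest; what all of them keep at absolute zero is the zero-point energy, and its change enters the barrier.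

A correction of -2.7 kcal/mol leads from this step's barrier of 19.6 kcal/mol in electronic energy to 16.9 kcal/mol with zero-point energy.

Four in five of 109 counted steps of the class show a correction from -3.0 kcal/mol to -2.5 kcal/mol, median -2.7 kcal/mol; this step's correction lies inside that range.

A margin of 0.3 kcal/mol around the electronic barrier less 2.7 kcal/mol took in at least four in five of these steps: keep it for a further step.

For this step the median correction gives 16.9 kcal/mol, the computed barrier 16.9 kcal/mol: a gap of 0.0 kcal/mol, inside the margin. With the geometries unchanged, a better level, ωB97M-V/def2-TZVP, gives this step an electronic barrier of 36.2 kcal/mol.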